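`C/[CH:2]=[CH:8]\N.C[CH2:4][CH:3]=O`

How high is the barrier of this step, and what margin do I keep on a further step of its kind?

Start with the groups on the reacting atoms: in the alkene C8 bears an amino group and C2 a methyl group, and in the aldehyde C3 is the carbonyl carbon, bearing oxygen and one hydrogen, with C4 beside it as a methylene carbon bearing a methyl group: `C/[CH:2]=[CH:8]\N.C[CH2:4][CH:3]=O>>C[C@@H:2]([C@@H:8](N)[CH:3]=O)[CH2:4]C`.

Sorted by what happens to the bonds, this step stands with steps that start from two molecules, from a public data set, recomputed at one level, in which likewise two carbon-carbon bonds form, a carbon-carbon bond breaks and a carbon-carbon double bond becomes a single bond. For the class it counts which bonds change and which of them share an atom, nothing else in the molecules; no member has more than 10 non-hydrogen atoms.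

The alkene is an enamine with a chain of three carbons, its methyl and amino groups drawn on the same side of the double bond C8-C2. The aldehyde is propanal, and its carbons C4 and C3 are joined by a single bond. That bond, C4-C3, breaks. Each of the two carbons takes a new partner from the alkene: C4-C2 forms at the methyl end, and C3-C8 forms at the amino end. C8-C2 drops to a single bond. At the saddle point C2, C8, C3 and C4 form a ring of four atoms.

The product, `C[CH2:4][C@@H:2](C)[C@@H:8](N)[CH:3]=O`, is an open-chain aldehyde in which the two alkene carbons now stand between C4 and C3. C2 bears its methyl group, one hydrogen and an ethyl group that contains C4. C8 bears its amino group, one hydrogen and the formyl group of C3. Each of these two carbons is a stereocentre as drawn.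

B3LYP-D3(BJ)/def2-SVP for energies, geometries and harmonic frequencies alike, ideal gases at 298.15 K and 1 atm each; in this class two molecules meet at the saddle point, and barriers count from the separated molecules. To reach a free energy of activation the electronic barrier is corrected for zero-point energy, for thermal enthalpy and, through minus the temperature times its change, for entropy. +14.6 kcal/mol: that is the correction of this step, whose barrier is 63.8 kcal/mol in electronic energy and 78.4 kcal/mol in free energy. +14.4 kcal/mol is the entropy term by itself: where two molecules moved and turned freely, one unit does so at the saddle point, and the rest has become vibration. 186 steps of the class are counted: their median correction is +13.8 kcal/mol, and four of five run from +12.2 kcal/mol to +15.2 kcal/mol; this step's correction lies inside that range. To estimate a further step of this class, add 13.8 kcal/mol to its electronic barrier and expect to be within 1.6 kcal/mol, as for at least four in five counted steps. On this step the rule predicts 77.6 kcal/mol, the calculation finds 78.4 kcal/mol, 0.8 kcal/mol away, inside the margin.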